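The question is how high the barrier of the step `C[C:7]1(C)[CH:6]=[C:3](C(F)F)[CH:2]=[CH:5][S:8]1>>C[C:7](C)=[CH:6]/[C:3](C(F)F)=[CH:2]\[CH:5]=[S:8]` stands, and which number the word barrier refers to.

C7 carries two methyl groups and is bonded to S8. C5, the ring neighbour of S8 on the other side, carries a hydrogen, and the difluoromethyl group sits on C3, between C6 and C2. The reactant `C[C:7]1(C)[CH:6]=[C:3](C(F)F)[CH:2]=[CH:5][S:8]1` is a six-membered ring. As drawn, it has a double bond from C6 to C3 and another from C2 to C5. On the way to `C[C:7](C)=[CH:6]/[C:3](=[CH:2]\[CH:5]=[S:8])C(F)F`, S8-C7 breaks. C7-C6, C3-C2 and S8-C5 rise to double bonds, while C6-C3 and C2-C5 drop to single bonds.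

The step drawn here, read from left to right, is a six-electron ring opening of a 2H-thiopyran, in which the bond from sulfur to the saturated ring carbon breaks, to an open-chain thiocarbonyl compound with a cis middle double bond.

The forecaster reasoned that a carbon-sulfur pi bond is a poor one. It judged that the opening trades a carbon-sulfur single bond for that poor pi bond, and it expected the open thiocarbonyl compound to lie above the ring. The two methyl groups on C7 should stabilise the new double bond and make the open form less unfavourable. The difluoromethyl group was expected to shift the numbers only slightly. The forecaster reasoned that the forward barrier should be this reaction energy plus the barrier of the reverse closure. That closure was expected to be easy but to have a real barrier of its own.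

Now the convention for the energies: here the level is ωB97M-V/def2-TZVP//B3LYP-D3(BJ)/def2-SVP in the gas phase, energies are told in electronic energy and a barrier is measured from the reactant at its lowest located minimum, save where something else is named. The calculation finds a barrier that comes to 32.1 kcal/mol above the reactant at its lowest located minimum, in electronic energy at ωB97M-V/def2-TZVP//B3LYP-D3(BJ)/def2-SVP in the gas phase. On the height of this saddle point, the blind forecast of 31.0 kcal/mol for the barrier in electronic energy above the reactant at its lowest located minimum at ωB97M-V/def2-TZVP//B3LYP-D3(BJ)/def2-SVP in the gas phase came out 1.1 kcal/mol too low, which counts as a hit.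

This is the bare electronic figure, and the other kinds of energy follow from it step by step. Zero-point energy is the vibrational energy that a molecule retains even in its lowest vibrational state. With this term included, the step has a barrier that comes to 30.7 kcal/mol above the reactant at its lowest located minimum, in electronic energy with zero-point energy at ωB97M-V/def2-TZVP//B3LYP-D3(BJ)/def2-SVP in the gas phase. Turning to enthalpy, the calculation reports a barrier that comes to 30.8 kcal/mol above the reactant at its lowest located minimum, in enthalpy at ωB97M-V/def2-TZVP//B3LYP-D3(BJ)/def2-SVP in the gas phase. Free energy in the harmonic treatment yields a barrier that comes to 30.1 kcal/mol above the reactant at its lowest located minimum, in free energy (harmonic, 1 atm) at ωB97M-V/def2-TZVP//B3LYP-D3(BJ)/def2-SVP in the gas phase. A change of standard state brings a barrier that comes to 30.1 kcal/mol above the reactant at its lowest located minimum, in free energy (harmonic, 1 M) at ωB97M-V/def2-TZVP//B3LYP-D3(BJ)/def2-SVP in the gas phase. The low modes, handled after Grimme, give a barrier that comes to 30.3 kcal/mol above the reactant at its lowest located minimum, in free energy (low modes after Grimme, 1 atm) at ωB97M-V/def2-TZVP//B3LYP-D3(BJ)/def2-SVP in the gas phase. That treatment at the other standard state gives a barrier that comes to 30.3 kcal/mol above the reactant at its lowest located minimum, in free energy (low modes after Grimme, 1 M) at ωB97M-V/def2-TZVP//B3LYP-D3(BJ)/def2-SVP in the gas phase.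

Last comes the place where the step leads. The path closes with a 24.2 kcal/mol reaction energy between the minima at the two ends of the path, in electronic energy at ωB97M-V/def2-TZVP//B3LYP-D3(BJ)/def2-SVP in the gas phase. The geometry method has an 18.3 kcal/mol reaction energy between the minima at the two ends of the path, in electronic energy at B3LYP-D3(BJ)/def2-SVP in the gas phase. The step also carries a 19.5 kcal/mol reaction energy between the reactant and the product, each at its lowest located minimum, in electronic energy at ωB97M-V/def2-TZVP//B3LYP-D3(BJ)/def2-SVP in the gas phase. The blind forecast of 11.0 kcal/mol for the reaction energy in electronic energy between the reactant and the product, each at its lowest located minimum at ωB97M-V/def2-TZVP//B3LYP-D3(BJ)/def2-SVP in the gas phase came out 8.5 kcal/mol too low.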